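Let us start with what the drawing tells us. In `C[CH:8]=[C:9]=O` the carbon C8 carries a methyl group and a hydrogen, and its neighbour C9 sits in the middle of the cumulated unit, doubly bonded to C8 on one side and to an oxygen on the other. In `C[C:3](N)=[O:2]` the carbon C3 carries a methyl group and an amino group and is doubly bonded to O2. The product is `C[C:3]1(N)[O:2][C:9](=O)[CH:8]1C`.

We trace the bonds between the two drawings. C3-C8 forms, and O2-C9 forms. C8-C9 drops to a single bond, and C3-O2 drops to a single bond as well. The oxygen on C9 that takes no part stays doubly bonded. At the saddle point the reacting atoms C3, C8, C9 and O2 form a ring of four atoms.

The geometries of the saddle point and of the minima on both sides come from B3LYP-D3(BJ)/def2-SVP, and the other two levels are single points on them. We fix our convention now: energies are given in electronic energy at B3LYP-D3(BJ)/def2-SVP in the gas phase, unless something else is named, and a barrier is counted from the separated molecules.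

What is open? How much does the barrier of this step move when we keep these geometries and change the level? Which way does it move, and do the two other levels move it by the same amount?

We take the shifts in turn. Set against B3LYP-D3(BJ)/def2-SVP, M06-2X/def2-TZVP//B3LYP-D3(BJ)/def2-SVP raises the barrier, counted from the separated molecules, by 3.9 kcal/mol, both in electronic energy in the gas phase. Then the next level: set against B3LYP-D3(BJ)/def2-SVP, ωB97M-V/def2-TZVP//B3LYP-D3(BJ)/def2-SVP raises the barrier, counted from the separated molecules, by 4.0 kcal/mol, both in electronic energy in the gas phase.

How high, then, is the barrier itself at each of the three? The calculation gives the answer in the same order of levels: keeping the structures of the saddle point and of the minima on both sides as B3LYP-D3(BJ)/def2-SVP gave them, the barrier in electronic energy above the separated molecules in the gas phase is 21.7 kcal/mol at B3LYP-D3(BJ)/def2-SVP, 25.6 kcal/mol at M06-2X/def2-TZVP and 25.7 kcal/mol at ωB97M-V/def2-TZVP.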